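Notes on `O=[CH:5][N:6]1[CH2:3][CH2:1]1>>O=[CH:5][CH2:1][N:6]=[CH2:3]`. Reading the reactant `O=[CH:5][N:6]1[CH2:3][CH2:1]1` as drawn: a three-membered ring made of N6, C3 and C1, both carbons being methylene groups, and a formyl group whose carbon C5 hangs on N6. In the product `O=[CH:5][CH2:1][N:6]=[CH2:3]` the ring is gone. C5 is now bonded to C1, C1 keeps its bond to N6, and N6 carries a double bond to the methylene carbon C3. So the bookkeeping is this: C5-C1 forms, C3-C1 breaks, C5-N6 breaks, and N6-C3 rises to a double bond. The reacting atoms C5, N6, C3 and C1 make a ring of four atoms at the transition state.

What would one guess from the structures alone? The forecaster reasoned that cleaving a ring carbon-carbon bond is expensive on its own. It reasoned that the formyl group pulls on the nitrogen lone pair and that this makes the opened unit less favourable. With an acyl shift from nitrogen to carbon added, the forecaster expected a barrier of the kind seen when two cleavages are forced on one saddle point. The forecaster argued that C1 needs an open valence before it can take up C5. It therefore expected C3-C1 to be essentially gone at the saddle point, with the two carbons about as distant as in the product. The forecaster pictured C5-N6 as stretched from its amide-like length but keeping much of its bond order, so that C3-C1 would be the further advanced of the two.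

The data set of Grambow, Pattanaik and Green reports no path followed down from this saddle point; it checked that the motion of the imaginary mode fits the bonds that change. The saddle point and the energies at ωB97X-D3/def2-TZVP are the set's: electronic energies in the gas phase, each side as the set optimised it. Ours, at B3LYP-D3(BJ)/def2-SVP on the set's geometries, are the bond orders (Wiberg, IAO basis), the IAO charges and any energy named at that level.

Geometry of the saddle point comes next: the optimised structure has C5-C1 at 1.57 Å and C3-C1 at 1.65 Å and C5-N6 at 1.92 Å at the transition state. For reference, the two breaking bonds appear as C3-C1 measuring 1.49 Å in the reactant and C5-N6 measuring 1.38 Å. On the ring bond, the blind forecast of 2.30 Å for C3-C1 at the transition state was 0.65 Å too long. The forecast of 1.62 Å for C5-N6 was 0.30 Å too short.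

How far has each bond come? In bond-order terms, C3-C1 has made 35% of its change in bond order, and C5-N6 has made 72% of its change in bond order. For the new bond, C5-C1 has made 80% of its change in bond order. Comparing the two cleavages: the blind forecast that C3-C1 would be further along than C5-N6 at the transition state does not hold: C5-N6 is further along than C3-C1 at the transition state. Where the saddle point sits overall: the saddle point is late.

Does charge pile up on nitrogen? The IAO charges show -0.24 e on N6 in the reactant and -0.37 e on N6 at the transition state.

Now the energies. The calculation gives a 78.4 kcal/mol barrier above the reactant. As for the height, the blind forecast of 80.0 kcal/mol for the barrier was 1.6 kcal/mol too high, which counts as a hit. The two sides are separated by a 1.8 kcal/mol reaction energy. The way back has a reverse barrier above the product that comes to 76.6 kcal/mol.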